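`C/[N+:3]([CH2-:7])=[CH:6]\C#N.CC(C)(C)[CH:9]=[CH2:5]`

Let us put the two reactions on the board side by side. The dipole is the same in both, `[CH2-:7]/[N+:3](C)=[CH:6]/C#N`: N3 carries a methyl group, C7 is the methylene end, and C6 carries the cyano group. The alkene ends in C5, a methylene end, and in C9, which carries the group we vary: tert-butyl in `[CH2:5]=[CH:9]C(C)(C)C` and cyclopropyl in `[CH2:5]=[CH:9]C1CC1`. C6-C5 forms, C7-C9 forms, and C5-C9 and N3-C6 each drop to a single bond. The varied group sits directly on C9, an atom that gains a bond.

What should that group do to the barrier? The forecaster reasoned that the tert-butyl group would get in the way of the forming C7-C9 bond. It thought the slimmer cyclopropyl ring would cost much less there. The forecaster also reasoned that the bent bonds of the cyclopropyl ring would conjugate with the alkene and help C7 attack C9. The forecaster concluded that the cyclopropyl member should have the lower barrier. It expected a gap set mainly by the tert-butyl group at C9.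

Unless something else is named, an energy here is an electronic energy at ωB97M-V/def2-TZVP on geometries from B3LYP-D3(BJ)/def2-SVP in the gas phase, and a barrier is counted from the separated molecules. The blind forecast that the cyclopropyl member would have the lower barrier holds: the barrier in electronic energy above the separated molecules at ωB97M-V/def2-TZVP//B3LYP-D3(BJ)/def2-SVP in the gas phase for the cyclopropyl member, 3.6 kcal/mol, is lower than that for the tert-butyl member, 5.6 kcal/mol. On the size of the difference, the blind forecast of 3.0 kcal/mol for the gap by which the cyclopropyl member would lie below the other, both barriers taken in electronic energy above the separated molecules at ωB97M-V/def2-TZVP//B3LYP-D3(BJ)/def2-SVP in the gas phase, came out 1.0 kcal/mol too large, which counts as a hit. Across the pair, the barrier in electronic energy above the separated molecules at ωB97M-V/def2-TZVP//B3LYP-D3(BJ)/def2-SVP in the gas phase of the cyclopropyl member lies 2.0 kcal/mol below that of the tert-butyl member.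

Now we turn to the transition states, and both have the endo shape. The charges are IAO charges and the bond orders are of Wiberg's kind, in the IAO basis, at B3LYP-D3(BJ)/def2-SVP. The varied group stands on C9. The bond to ask about is C7-C9, then C6-C5. At the transition state of the tert-butyl member, C7-C9 and C6-C5 are about equally far along, and C7-C9 and C6-C5 are about equally far along at the transition state of the cyclopropyl member. Put the two side by side and the two members are about the same in the share of its change in bond order that C6-C5 has made, the share of its change in bond order that C7-C9 has made, the charge on C6, the charge on C7, the charge on C5 and the charge on C9, all at the transition state. As for the place on the path, the transition state is early in both members.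

Where does the step end? The products are `CN1C[C@@H](C(C)(C)C)C[C@H]1C#N` and `CN1C[C@H](C2CC2)C[C@@H]1C#N`, with both new bonds closed. The reaction energy in electronic energy between the separate, relaxed molecules of the two sides at ωB97M-V/def2-TZVP//B3LYP-D3(BJ)/def2-SVP in the gas phase for the tert-butyl member, -65.5 kcal/mol, and that for the cyclopropyl member, -64.9 kcal/mol, are about the same.

We close on the barriers again: the barrier in electronic energy above the separated molecules at B3LYP-D3(BJ)/def2-SVP in the gas phase for the tert-butyl member, 2.3 kcal/mol, is higher than that for the cyclopropyl member, 0.7 kcal/mol.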